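Which bonds have to change in `O=c1o[cH:4][cH:2][cH:8][cH:1]1.C/[CH:3]=[CH:5]/[N+](=O)[O-]>>C[C@@H:3]1[C@@H:1]2C(=O)O[C@@H:4]([CH:2]=[CH:8]2)[C@H:5]1[N+](=O)[O-]`, and how high is its barrier?

The step drawn here, read from left to right, is a Diels-Alder reaction of a 2-pyrone with an alkene.

Two bonds have to be made, C1-C3 and C4-C5, and no bond breaks. The pyrone is a six-membered ring of five carbons and one oxygen, with a carbonyl group on the carbon next to that ring oxygen. C4 is the ring carbon bonded to the ring oxygen, and C1 is the ring carbon bonded to the carbonyl carbon. C2 and C8 link C4 to C1, and each of these four carbons bears one hydrogen. The alkene, trans as drawn, has a methyl group on C3 and a nitro group on C5. In the pyrone, C1-C8 and C2-C4 each drop to a single bond, and C8-C2 rises to a double bond. C3-C5 drops to a single bond. New in the product is a six-membered all-carbon ring, C1, C3, C5, C4, C2 and C8, bridged across C1 and C4 by the carbonyl carbon and the ring oxygen. C1, C3, C4 and C5 are now each bonded to four atoms.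

On geometries from B3LYP-D3(BJ)/def2-SVP throughout: electronic energies in the gas phase, with barriers from the separated molecules.

The barrier of this step: 12.1 kcal/mol at B3LYP-D3(BJ)/def2-SVP; 17.2 kcal/mol at B3LYP-D3(BJ)/def2-TZVP; the move, +5.1 kcal/mol.

That move has a median of +4.8 kcal/mol in its class (180 steps computed alike) and runs from +4.0 kcal/mol to +6.1 kcal/mol in eight of ten: this step lies inside that span.

For a next step computed alike expect the barrier at B3LYP-D3(BJ)/def2-TZVP within 1.3 kcal/mol of its barrier at B3LYP-D3(BJ)/def2-SVP plus the class's median: the sum lay that near in eight of ten or more of the steps counted.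

Taken as it is, this step's barrier at B3LYP-D3(BJ)/def2-SVP misses the one at B3LYP-D3(BJ)/def2-TZVP by 5.1 kcal/mol; the sum with the median, 16.9 kcal/mol, is 0.3 kcal/mol off, within the allowance.

This step is not among the 180 steps counted.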